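What has to happen to the bonds in `[H]/N=[CH:7]/[NH2:1].[H]/N=[CH:5]/N>>[H]/N=[CH:7]/[C:5](N)=N\[H].[NH3:1]`, and what does the drawing tell us about each reacting atom?

Begin with the bonds that have to be made and broken: C7-C5 forms, N1-H5 forms, C5-H5 breaks and N1-C7 breaks. A class here gathers steps in which the same bonds change; in this step a carbon-carbon bond forms, a hydrogen-nitrogen bond forms, a carbon-hydrogen bond breaks and a carbon-nitrogen bond breaks; its fellow members are steps that start from two molecules, from a public data set, recomputed here. The sorting looks at the changing bonds and at which of them share an atom, at nothing beyond in the molecules; the members hold up to 10 non-hydrogen atoms.

Now look at the two molecules on the left of the arrow. They have the same constitution: one carbon joined to a hydrogen, to an imine nitrogen and to an amino nitrogen. In one reactant the reacting atoms are C7 and the amino nitrogen N1, which are bonded to each other. N1 bears two hydrogens, and C7 bears one hydrogen and the doubly bonded imine nitrogen. In the other reactant the reacting atoms are C5 and its hydrogen H5. C5 also bears an amino group and a doubly bonded imine nitrogen. At the saddle point the reacting atoms form a ring of four atoms: C7, C5, H5 and N1 in turn. On the right of the arrow stand two molecules again. In one of them the new C7-C5 bond joins two carbons that each bear an imine nitrogen: C7 now bears C5 where it bore N1, and C5 bears C7 where it bore H5. The other is ammonia, with the new N1-H5 bond.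

In this class two molecules meet at the saddle point; its barriers here are measured from the separated molecules, at B3LYP-D3(BJ)/def2-SVP, on that level's own geometries and harmonic frequencies, each gas ideal at 1 atm, 298.15 K. A free energy of activation holds more than the electronic barrier: the changes in zero-point energy and thermal enthalpy, and the entropy change times minus the temperature. In free energy the barrier of this step reads 80.8 kcal/mol, in electronic energy 70.8 kcal/mol: they differ by the correction, +10.0 kcal/mol. By itself the entropy term is +11.9 kcal/mol: two molecules that moved freely are one unit at the saddle point, and that motion is now vibration. 130 steps of the class are counted: their median correction is +9.7 kcal/mol, and four of five run from +8.3 kcal/mol to +11.2 kcal/mol; this step's correction lies inside that range. The rule to carry over: electronic barrier plus 9.7 kcal/mol gives the barrier in free energy, within 1.5 kcal/mol for at least four in five counted steps. Applied here the rule yields 80.5 kcal/mol, the calculation 80.8 kcal/mol; that leaves 0.3 kcal/mol, which is inside the margin.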